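`CC(C)/[CH:5]=[S+:1]/[O-:4].CC[C:7](C)=[CH2:6]>>CC[C@:7]1(C)[C@H:5](C(C)C)[S:1][O:4][CH2:6]1`

`CC(C)/[CH:5]=[S+:1]/[O-:4].COC[C:7](C)=[CH2:6]>>COC[C@:7]1(C)[C@H:5](C(C)C)[S:1][O:4][CH2:6]1`

Taken from left to right as drawn, the one reaction is a 1,3-dipolar cycloaddition of a sulfine (a thiocarbonyl oxide) to an alkene and so is the other.

The single change: the ethyl member has an ethyl group on C7, the methoxymethyl member a methoxymethyl group there. Left-hand side, both members: two separate molecules. One is the sulfine, with C5 double-bonded to S1, a formal positive charge on S1, a formal negative charge on O4, and an isopropyl group on C5. The other is the alkene, with C7 double-bonded to the methylene end C6; C7 also carries a methyl group and the changed group, so the changed group sits directly on an atom whose bonds change. Right-hand side: one molecule, a ring of five atoms running S1, O4, C6, C7, C5 and back to S1, with no formal charges. Two bonds are new there: C5-C7 and O4-C6. Both drawn double bonds are gone: C5-S1 drops to a single bond, and C7-C6 drops to a single bond. The changed group stands on C7 here too, now a ring atom bonded to C5 and C6. In the methoxymethyl member, one carbon separates the group's oxygen from C7.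

One definition serves both members: right-hand side less left-hand side, taken between the separate, relaxed molecules of the two sides; the level B3LYP-D3(BJ)/def2-SVP and electronic energy are common to the four reaction energies; in the solvent model no structure is relaxed again: reactants and products stand as optimised in the gas phase; a difference of 1.0 kcal/mol or less is too close to call; above that, the lower reaction energy is the more negative or less positive one.

In the gas phase the ethyl member shows a reaction energy of -39.6 kcal/mol, the methoxymethyl member one of -42.3 kcal/mol, so that the methoxymethyl member lies 2.7 kcal/mol lower.

The ethyl member's reaction energy in a conductor-like polarizable continuum model of acetonitrile amounts to -36.9 kcal/mol, the methoxymethyl member's to -38.8 kcal/mol, so that the methoxymethyl member lies 1.9 kcal/mol lower.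

Subtracting the ethyl member's reaction energy from the methoxymethyl member's gives the energy of a formal exchange: the methoxymethyl member's reaction forwards, the ethyl member's backwards.

Between the gas phase and the conductor-like model of acetonitrile the shifts in reaction energy are +2.7 kcal/mol for the ethyl member, +3.5 kcal/mol for the methoxymethyl member; the difference between the two changes by 0.8 kcal/mol, from -2.7 kcal/mol to -1.9 kcal/mol.

Within the class (480 counted pairs from 376 reactions), this change of medium shifts a reaction energy by 3.4 kcal/mol and the difference within a pair by 0.6 kcal/mol, median sizes; in eight pairs out of ten the difference changes by at most 1.1 kcal/mol; of 374 pairs with a lower member in the gas phase, that member is still the lower in the conductor-like model of acetonitrile in 338, the other one in none, and the call is too close in 36; that count includes this pair.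

On a further pair from this class, carry the difference in the gas phase over unchanged; eight times out of ten the difference in the conductor-like model of acetonitrile lies within 1.1 kcal/mol of that; of the 374 ranked pairs the ranking survives in 338; one reaction energy alone shifts by 3.4 kcal/mol in the median, at least double the 0.6 kcal/mol of a difference; the counts compare one setting with the other and give no verdict on the continuum model.

For this pair the rule is off by 0.8 kcal/mol, a miss within the 1.1 kcal/mol that covers eight pairs in ten; the ranking is the same both times: the methoxymethyl member lies lower in the gas phase and in the conductor-like model of acetonitrile.

How often such an estimate holds was counted on some computed cases of the class; for further cases it may hold less often.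

A basis as small as def2-SVP describes oxidised sulfur poorly. The gas-phase reaction energies are better taken from ωB97M-V/def2-TZVP, which on the same geometries gives -31.3 kcal/mol for the ethyl member and -32.8 kcal/mol for the methoxymethyl member. In acetonitrile, by the same solvent shifts as above, they become -28.6 kcal/mol for the ethyl member and -29.3 kcal/mol for the methoxymethyl member, so there the two reaction energies are too close to rank.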